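The bonds to be made and broken are read from the reaction as drawn: `CC(=O)[C:7]#[N+:4][O-:1].CS/[CH:6]=[CH:9]/C>>CS[C@H:6]1[C:7](C(C)=O)=[N:4][O:1][C@@H:9]1C`. The step drawn here, read from left to right, is a 1,3-dipolar cycloaddition of a nitrile oxide to an alkene. The left side holds two molecules. One is the nitrile oxide `CC(=O)[C:7]#[N+:4][O-:1]`, in which C7 carries an acetyl group and is triple-bonded to N4; N4 bears a formal positive charge, and O1, attached to N4, bears a formal negative charge. The other is the alkene `C/[CH:9]=[CH:6]/SC`, with the double bond C6-C9. C6 carries a methylthio group, attached through sulfur, and one hydrogen; C9 carries a methyl group and one hydrogen. The methylthio and methyl groups stand on opposite sides of the double bond as drawn. The right side holds one molecule, `CS[C@H:6]1[C:7](C(C)=O)=[N:4][O:1][C@@H:9]1C`. Two bonds are new in it: C7-C6 joins the acetyl-bearing carbon to the sulfur-bearing carbon, and O1-C9 joins the oxygen to the methyl-bearing carbon. What is gone is multiple bonding: C6-C9 drops to a single bond, and C7-N4, triple on the left, is drawn double on the right. The formal charges on N4 and O1 are gone as well. The product contains a five-membered ring of O1, N4, C7, C6 and C9. C6 and C9 are stereocentres, each drawn with a defined configuration. By reaction energy is meant the difference between the separate, relaxed molecules of the two sides; the comparison is of electronic energies in the gas phase; the two levels differ in how the energy is computed, not in the structures: the geometries are those of B3LYP-D3(BJ)/def2-SVP. From B3LYP-D3(BJ)/def2-SVP to B3LYP-D3(BJ)/def2-TZVP this step's reaction energy goes from -47.6 kcal/mol to -42.4 kcal/mol, a shift of +5.2 kcal/mol. Over 1,539 counted steps of this class, shifts run from +3.3 kcal/mol to +5.6 kcal/mol in eight cases of ten, with a median of +4.4 kcal/mol; among those counted, this step lies inside that span. For a further step of this class, the reaction energy at B3LYP-D3(BJ)/def2-TZVP is estimated as the one at B3LYP-D3(BJ)/def2-SVP plus 4.4 kcal/mol, give or take 1.2 kcal/mol (how far that span reaches from its median); what the margin covers is the shift's spread among the counted steps, not the error of either level. Applied to this step, the rule turns -47.6 kcal/mol into -43.2 kcal/mol (plus 4.4 kcal/mol); at B3LYP-D3(BJ)/def2-TZVP the calculation gives -42.4 kcal/mol; the two values lie 0.8 kcal/mol apart, inside the margin. On the same geometries the more reliable ωB97M-V/def2-TZVP gives this step a reaction energy of -53.6 kcal/mol.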